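What number should I quote as the barrier of this step, when so many kinds of energy are on offer?

Start with the groups on the reacting atoms in `C[N+:3](=[CH2:6])[N-:5]C(=O)C(F)(F)F.CO[C:2]#[C:4]C>>CO[C:2]1=[C:4](C)[CH2:6][N:3](C)[N:5]1C(=O)C(F)(F)F`. C2 carries the methoxy group and C4 a methyl group. On the other partner, C6 is a methylene end, N3 carries a methyl group and N5 carries the trifluoroacetyl group. C6-C4 and N5-C2 form, C6-N3 drops to a single bond and C4-C2 drops to a double bond, so a five-membered ring closes.

As drawn, from left to right, this step is a 1,3-dipolar cycloaddition of an azomethine imine to an alkyne.

The forecaster reasoned that the methoxy group should push electron density onto C4. It reasoned that the trifluoroacetyl group should drain charge from N5 and tame the dipole. The methyl group on C4 would add some resistance at the forming C6-C4 bond. The forecaster judged that the activated alkyne should ease the barrier and the tamed dipole should stiffen it again. For the overall energy, the forecaster reasoned that a weak pi bond and a polarized carbon-nitrogen double bond should give way to two sigma bonds. The enol ether in the product should add stabilization, while the dipole should give up its delocalization energy. The forecaster concluded that the reaction should run downhill on balance.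

Now for the energies. What follows is electronic energy at ωB97M-V/def2-TZVP on geometries from B3LYP-D3(BJ)/def2-SVP in the gas phase, with each barrier counted from the separated molecules, wherever nothing else is named. The calculation gives a barrier of 7.7 kcal/mol at ωB97M-V/def2-TZVP//B3LYP-D3(BJ)/def2-SVP in the gas phase, in electronic energy, above the separated molecules. The blind forecast of 16.0 kcal/mol for the barrier in electronic energy above the separated molecules at ωB97M-V/def2-TZVP//B3LYP-D3(BJ)/def2-SVP in the gas phase was 8.3 kcal/mol too high.

That is only the bottom rung of the ladder. Zero-point energy comes next, and with it the saddle point stands at a barrier of 9.0 kcal/mol at ωB97M-V/def2-TZVP//B3LYP-D3(BJ)/def2-SVP in the gas phase, in electronic energy with zero-point energy, above the separated molecules. Enthalpy is the following rung, with a barrier of 8.4 kcal/mol at ωB97M-V/def2-TZVP//B3LYP-D3(BJ)/def2-SVP in the gas phase, in enthalpy, above the separated molecules. Free energy then brings a barrier of 23.6 kcal/mol at ωB97M-V/def2-TZVP//B3LYP-D3(BJ)/def2-SVP in the gas phase, in free energy (harmonic, 1 atm), above the separated molecules.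

The treatment of low modes after Grimme gives each vibration an entropy between that of a harmonic oscillator and that of a free rotor, and the softer the vibration, the closer to the rotor, while zero-point energy and enthalpy stay harmonic. With that treatment the step has a barrier of 23.4 kcal/mol at ωB97M-V/def2-TZVP//B3LYP-D3(BJ)/def2-SVP in the gas phase, in free energy (low modes after Grimme, 1 atm), above the separated molecules.

The standard state is the last choice. The harmonic treatment there yields a barrier of 21.7 kcal/mol at ωB97M-V/def2-TZVP//B3LYP-D3(BJ)/def2-SVP in the gas phase, in free energy (harmonic, 1 M), above the separated molecules. The treatment of low modes yields a barrier of 21.5 kcal/mol at ωB97M-V/def2-TZVP//B3LYP-D3(BJ)/def2-SVP in the gas phase, in free energy (low modes after Grimme, 1 M), above the separated molecules.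

Now to where the step leads. The path ends with a -54.6 kcal/mol reaction energy at ωB97M-V/def2-TZVP//B3LYP-D3(BJ)/def2-SVP in the gas phase, in electronic energy, between the minima at the two ends of the path. The geometry level has a -53.4 kcal/mol reaction energy at B3LYP-D3(BJ)/def2-SVP in the gas phase, in electronic energy, between the minima at the two ends of the path. The two sides show a -66.0 kcal/mol reaction energy at ωB97M-V/def2-TZVP//B3LYP-D3(BJ)/def2-SVP in the gas phase, in electronic energy, between the separate, relaxed molecules of the two sides. The blind forecast of -48.0 kcal/mol for the reaction energy in electronic energy between the separate, relaxed molecules of the two sides at ωB97M-V/def2-TZVP//B3LYP-D3(BJ)/def2-SVP in the gas phase was 18.0 kcal/mol too high.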